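I start with the drawing: `CS[C:9](=[S:5])[O:3][c:4]1ccccc1[N+](=O)[O-]>>CS[C:9]([S:5][c:4]1ccccc1[N+](=O)[O-])=[O:3]`. C4-S5 has to form and C4-O3 has to break. Those are the two bonds the drawing marks, one made and one lost, both at the ring carbon C4. The carbon next to C4 in the ring bears the nitro group, and that group is unchanged from left to right. C9 is bonded to O3 and to S5 in both drawings, but the double bond changes partner. O3-C9 rises to a double bond. C9-S5 drops to a single bond. C9 also carries a second sulfur with a methyl group on it, and that unit is drawn alike on both sides.

The step drawn here, read from left to right, is a 1,3 shift of an aryl group from oxygen to sulfur in O-aryl thiono compounds.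

One molecule goes in and one comes out, so I have a single saddle point to deal with. I commit to the questions now. How high is that saddle point? From which zero do I count it? What happens to the count when I keep the geometries and change the level? Where does the step end?

What follows is electronic energy at ωB97M-V/def2-TZVP on geometries from B3LYP-D3(BJ)/def2-SVP in the gas phase, with each barrier counted from the reactant at its lowest located minimum, wherever nothing else is named.

I take the height on those terms. The step costs a 36.2 kcal/mol barrier at ωB97M-V/def2-TZVP//B3LYP-D3(BJ)/def2-SVP in the gas phase, in electronic energy, above the reactant at its lowest located minimum.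

Next comes the zero. The path has its own end on the reactant side, and that end is a minimum, which gives me a second place to start counting. My second count comes to a 36.2 kcal/mol barrier at ωB97M-V/def2-TZVP//B3LYP-D3(BJ)/def2-SVP in the gas phase, in electronic energy, above the minimum at the reactant end of the path.

Now I turn to the level and hold the structures fixed. On the geometries optimised at B3LYP-D3(BJ)/def2-SVP, the saddle point's and those of the minima on both sides, the barrier in electronic energy above the reactant at its lowest located minimum in the gas phase comes to 36.2 kcal/mol at B3LYP-D3(BJ)/def2-SVP, 38.3 kcal/mol at M06-2X/6-311+G(d,p), 35.5 kcal/mol at PBE0-D3(BJ)/def2-SVP, 38.8 kcal/mol at ωB97X-D/def2-SVP and 36.2 kcal/mol at ωB97M-V/def2-TZVP.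

I go through the shifts one at a time, each against the level that made the geometries. From B3LYP-D3(BJ)/def2-SVP to M06-2X/6-311+G(d,p)//B3LYP-D3(BJ)/def2-SVP the barrier, counted from the reactant at its lowest located minimum, rises by 2.1 kcal/mol; both barriers are in electronic energy in the gas phase. I move on to the next one. From B3LYP-D3(BJ)/def2-SVP to PBE0-D3(BJ)/def2-SVP//B3LYP-D3(BJ)/def2-SVP the barrier, counted from the reactant at its lowest located minimum, moves by 0.7 kcal/mol: the two values count as about the same; both barriers are in electronic energy in the gas phase. One remains. From B3LYP-D3(BJ)/def2-SVP to ωB97X-D/def2-SVP//B3LYP-D3(BJ)/def2-SVP the barrier, counted from the reactant at its lowest located minimum, rises by 2.6 kcal/mol; both barriers are in electronic energy in the gas phase.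

That leaves the far end of the path, the product `CS[C:9](=[O:3])[S:5][c:4]1ccccc1[N+](=O)[O-]`, with its carbonyl at C9 and the aryl ring on S5.

The step has a -13.6 kcal/mol reaction energy at ωB97M-V/def2-TZVP//B3LYP-D3(BJ)/def2-SVP in the gas phase, in electronic energy, between the minima at the two ends of the path.

The calculation also finds a -11.5 kcal/mol reaction energy at B3LYP-D3(BJ)/def2-SVP in the gas phase, in electronic energy, between the minima at the two ends of the path.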